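What happens to the bonds when this nitrile oxide meets this nitrile, and what barrier does the step carry?

The ring of atoms in which the bonds change has five members at the saddle point, and the labels in the reaction as drawn mark them: `Cl[C:7]#[N+:1][O-:6].c1coc([C:9]#[N:5])n1>>Cl[c:7]1[n:1][o:6][c:9](-c2ncco2)[n:5]1`. As drawn, from left to right, this step is a 1,3-dipolar cycloaddition of a nitrile oxide to a nitrile.

Take the two molecules in turn. The first, `Cl[C:7]#[N+:1][O-:6]`, is a short chain: a chlorine on C7, C7 joined to N1 by a triple bond, and N1 joined to O6 by a single bond. N1 carries the formal plus charge and O6 the formal minus charge, and the open ends of the chain are C7 and O6.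

The partner, `c1coc([C:9]#[N:5])n1`, is an oxazole, a five-membered ring of three carbons, one oxygen and one nitrogen. A cyano group stands on the ring carbon between that oxygen and that nitrogen. Its carbon is C9 and its nitrogen is N5, joined by a triple bond. C9 bears the oxazole ring, and N5 bears nothing further.

Now the changes. Two bonds form between the molecules. C7-N5 forms, joining the carbon that carries chlorine to the nitrile nitrogen. O6-C9 forms, joining the oxide oxygen to the nitrile carbon. C7-N1 and N5-C9, each a triple bond on the left of the arrow, are ring bonds on the right. None of the oxazole atoms carries a label.

What is new in the product, `Cl[c:7]1[n:1][o:6][c:9](-c2ncco2)[n:5]1`, is a five-membered ring of two carbons, two nitrogens and one oxygen, with chlorine on C7 and the oxazole ring on C9; the formal charges of the nitrile oxide are gone.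

Both barriers count from the separated molecules, at B3LYP-D3(BJ)/def2-SVP in the gas phase, with geometries and harmonic frequencies of that level; in this class two molecules meet at the saddle point. Zero-point energy is what a molecule's vibrations keep at absolute zero; a barrier takes in its change from starting point to saddle point. This reaction's barrier: 7.5 kcal/mol in electronic energy, 8.1 kcal/mol with zero-point energy; the correction is +0.6 kcal/mol. Four in five of 56 counted reactions of the class show a correction from +0.4 kcal/mol to +1.2 kcal/mol, median +0.7 kcal/mol. A margin of 0.5 kcal/mol around the electronic barrier plus 0.7 kcal/mol took in at least four in five of these reactions: keep it for a further reaction. For this reaction the sum is 8.2 kcal/mol, the computed barrier 8.1 kcal/mol: a gap of 0.1 kcal/mol, inside the margin.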